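`c1cc([C:6](CCC/[CH:9]=[CH:7]/[CH:1]=[CH2:8])=[CH2:5])co1`

A furan ring and a chain of three methylene groups sit on one alkene carbon, C6, in the reaction `c1cc([C:6](CCC/[CH:9]=[CH:7]/[CH:1]=[CH2:8])=[CH2:5])co1>>c1cc([C@@:6]23CCC[C@H:9]2[CH:7]=[CH:1][CH2:8][CH2:5]3)co1`. The step drawn here, read from left to right, is an intramolecular Diels-Alder reaction. The reactant `[CH2:8]=[CH:1]/[CH:7]=[CH:9]/CCC[C:6](=[CH2:5])c1ccoc1` is an open chain that holds two separate unsaturated units beside the furan ring. C6 is doubly bonded to C5, a methylene end with two hydrogens and no other substituent, and C6 itself bears no hydrogen. The furan ring is joined to C6 through a ring carbon that is not bonded to the ring oxygen. The methylene chain runs from C6 to C9, one end of the four-carbon diene C9, C7, C1, C8. C9 carries one hydrogen and the chain, C7 and C1 carry one hydrogen each, and C8 is a second methylene end. The diene has one double bond between C9 and C7, where the chain and C1 are drawn trans, and another between C1 and C8, with C1-C7 drawn as a single bond between them. Two carbon-carbon bonds form in this step: C8-C5 joins the two methylene ends, and C9-C6 joins the two atoms that carry the chain. C5-C6 drops to a single bond, as do C7-C9 and C8-C1, while C1-C7 rises to a double bond. No bond of the furan ring changes. The product `[CH:1]1=[CH:7][C@@H:9]2CCC[C@@:6]2(c2ccoc2)[CH2:5][CH2:8]1` contains a new six-membered carbocycle with its one double bond between C7 and C1, fused through C6 and C9 to a new five-membered ring closed by the methylene chain. C6 is now a quaternary carbon that bears the furan ring, and C9 bears one hydrogen. Counted from the reactant at its lowest located minimum; in this class one molecule passes through the saddle point; all at B3LYP-D3(BJ)/def2-SVP in the gas phase, the geometries and harmonic frequencies too. Added here is the change in zero-point energy, the energy that a molecule's vibrations keep even at absolute zero. This reaction's barrier: 23.9 kcal/mol in electronic energy, 24.5 kcal/mol with zero-point energy; the correction is +0.6 kcal/mol. In the 338 reactions counted for this class the median correction is +0.8 kcal/mol, four in five from +0.4 kcal/mol to +1.1 kcal/mol. Adding 0.8 kcal/mol to the electronic barrier of each of these reactions gave the one with zero-point energy to within 0.4 kcal/mol in at least four cases in five: the margin to keep. 23.9 kcal/mol plus 0.8 kcal/mol makes 24.7 kcal/mol; computed: 24.5 kcal/mol; the gap, 0.2 kcal/mol, lies inside the margin.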